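What has to happen to the atoms in `C/[N:5]=[N+:7](\C)[N-:6]C(=O)C(F)(F)F.C/[CH:9]=[CH:8]/CC#N>>C[N:5]1[N:7](C)[N:6](C(=O)C(F)(F)F)[C@@H:9](C)[C@@H:8]1CC#N`, and what margin do I keep on the barrier of a further step of the same class?

Two bonds have to be made, N5-C8 and N6-C9, and each joins an end nitrogen of one molecule to a carbon of the other. As drawn, from left to right, this step is a 1,3-dipolar cycloaddition of an azimine to an alkene. Start with the azimine, an open chain of three nitrogens. N5, at one end, carries a methyl group and is drawn double-bonded to N7. N7, the middle atom, carries a second methyl group and the formal positive charge. N6, at the other end, is singly bonded to N7, carries the formal negative charge and bears a trifluoroacetyl group through its carbonyl carbon. Now the alkene, whose double bond lies between C8 and C9. C9 carries a methyl group and one hydrogen. C8 carries one hydrogen and a methylene group that ends in a cyano group. These two carbon substituents are drawn trans across the double bond. In the product, N5-N7 drops to a single bond, and C8-C9 drops to a single bond. N5, N7, N6, C9 and C8 make up a five-membered ring, drawn with no formal charges. C8 and C9 are drawn there as stereocentres.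

Barriers are heights above the separated molecules; the structures are the gas-phase ones throughout, and a solvent model is laid on them in single-point calculations; barriers are told in electronic energy, at B3LYP-D3(BJ)/def2-SVP. The transition state computed for this step is the exo one. From the gas phase to a conductor-like polarizable continuum model of toluene this step's barrier goes from 7.0 kcal/mol to 10.6 kcal/mol: a change of +3.6 kcal/mol. Looking at all 203 counted steps of this class, eight of ten shifts lie from +1.0 kcal/mol to +3.5 kcal/mol, around a median of +2.3 kcal/mol; this step belongs to those counted and lies above that span. If a further step of this class is in question, add 2.3 kcal/mol to the value in the gas phase, and the result estimates that step's barrier in the conductor-like model of toluene, the margin being 1.3 kcal/mol (so far does the span reach from its median); the margin tells how well the one medium's barrier can stand in for the other's, nothing on the continuum model's accuracy; more than half of the median shift is margin here (1.3 kcal/mol of 2.3 kcal/mol): the direction carries to a further step, the size much less so. For the step at hand, 7.0 kcal/mol plus 2.3 kcal/mol gives 9.3 kcal/mol; the calculation in the conductor-like model of toluene gives 10.6 kcal/mol; the two lie 1.3 kcal/mol apart, inside the margin; with nothing added the gap would be 3.6 kcal/mol; a step past the span's end nearer the median may still be inside the margin, which goes by the longer side. This step's gas-phase barrier is better taken from ωB97M-V/def2-TZVP, which on the same geometries gives 16.5 kcal/mol.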